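Question: how high is the barrier of the step below, and how far does that number differ from level to level on one set of geometries?

Answer: in `CC(=O)N(C)[c:7]1nc[cH:1][n:8][n:6]1`, C7 carries an amide nitrogen that also bears a methyl group and an acetyl group, and C1 carries only hydrogen. C7 is bonded to N6, C1 is bonded to N8, and N6 and N8 are bonded to each other. In `c1csc([C:3]#[CH:4])c1`, C3 carries the thiophene ring and C4 carries hydrogen. The whole step is `CC(=O)N(C)[c:7]1nc[cH:1][n:8][n:6]1.c1csc([C:3]#[CH:4])c1>>CC(=O)N(C)[c:7]1nc[cH:1][c:3](-c2cccs2)[cH:4]1.[N:8]#[N:6]`. C7-C4 and C1-C3 form, C7-N6 and N8-C1 break, and the pair N6 and N8 leaves as `N#N`. The thiophene ring ends up on C3, in the new ring, and the amide group stays on C7.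

The step drawn here, read from left to right, is a Diels-Alder reaction of a triazine or pyridazine with an alkyne in which dinitrogen leaves in the same kinetic step. From the saddle point the path followed at this level leads down to the aromatic ring and dinitrogen and passes the bicyclic adduct's geometry without stopping at a minimum.

The saddle point and the minima on both sides were optimised at B3LYP-D3(BJ)/def2-SVP, and every other level here is a single point on those geometries. How high does the saddle point stand, and how far apart are the levels? The setting, unless another is named: electronic energy, B3LYP-D3(BJ)/def2-SVP, the gas phase, with a barrier measured from the separated molecules.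

Take the shifts ahead of the barriers, beginning with the level that keeps the functional and changes the basis set: from B3LYP-D3(BJ)/def2-SVP to B3LYP-D3(BJ)/6-31G(d)//B3LYP-D3(BJ)/def2-SVP the barrier, counted from the separated molecules, falls by 1.6 kcal/mol; both barriers are in electronic energy in the gas phase. Now a different functional with its own basis set: from B3LYP-D3(BJ)/def2-SVP to M06-2X/def2-TZVP//B3LYP-D3(BJ)/def2-SVP the barrier, counted from the separated molecules, rises by 4.1 kcal/mol; both barriers are in electronic energy in the gas phase. One further functional remains: from B3LYP-D3(BJ)/def2-SVP to ωB97X-D/6-311+G(d,p)//B3LYP-D3(BJ)/def2-SVP the barrier, counted from the separated molecules, rises by 4.0 kcal/mol; both barriers are in electronic energy in the gas phase.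

Now the barriers themselves, in the same sequence, starting at the geometry's own level. The step has a barrier that comes to 21.5 kcal/mol in electronic energy above the separated molecules at B3LYP-D3(BJ)/def2-SVP in the gas phase. Next comes a barrier that comes to 19.9 kcal/mol in electronic energy above the separated molecules at B3LYP-D3(BJ)/6-31G(d)//B3LYP-D3(BJ)/def2-SVP in the gas phase. The third entry is a barrier that comes to 25.6 kcal/mol in electronic energy above the separated molecules at M06-2X/def2-TZVP//B3LYP-D3(BJ)/def2-SVP in the gas phase. The sequence closes with a barrier that comes to 25.5 kcal/mol in electronic energy above the separated molecules at ωB97X-D/6-311+G(d,p)//B3LYP-D3(BJ)/def2-SVP in the gas phase.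

What remains is the energy between the two sides of the step, with the ring product and dinitrogen on the right. The calculation assigns the step a -97.0 kcal/mol reaction energy in electronic energy between the separate, relaxed molecules of the two sides at B3LYP-D3(BJ)/def2-SVP in the gas phase. Next stands a -97.1 kcal/mol reaction energy in electronic energy between the separate, relaxed molecules of the two sides at B3LYP-D3(BJ)/6-31G(d)//B3LYP-D3(BJ)/def2-SVP in the gas phase. The third entry is a -98.0 kcal/mol reaction energy in electronic energy between the separate, relaxed molecules of the two sides at M06-2X/def2-TZVP//B3LYP-D3(BJ)/def2-SVP in the gas phase. The last entry is a -98.5 kcal/mol reaction energy in electronic energy between the separate, relaxed molecules of the two sides at ωB97X-D/6-311+G(d,p)//B3LYP-D3(BJ)/def2-SVP in the gas phase.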